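What do the drawn structures say before any energy is known? In the diene `CC(=O)O/[CH:7]=[CH:5]/[CH:6]=[CH2:2]` an acetoxy group hangs by its oxygen on C7, while the other end, C2, is a plain methylene. In the partner `O=C[CH:9]=[CH2:8]` the aldehyde group sits on C9, and C8 is the methylene end. The product `CC(=O)O[C@H:7]1[CH:5]=[CH:6][CH2:2][C@H:9](C=O)[CH2:8]1` is a six-membered carbon ring. C2-C9 forms and C7-C8 forms. C2-C6, C5-C7 and C9-C8 each drop to a single bond, and C6-C5 rises to a double bond. The reacting atoms form a ring of six at the transition state, which is exo, with the aldehyde's carbonyl group s-cis to the reacting C9-C8 double bond.

How high would one put the climb from this alone? The forecaster reasoned that the acetoxy oxygen feeds electron density into the diene and pushes it toward C2. It reasoned that the aldehyde makes C8 the more electrophilic end. The forecaster judged that pairing C2 with C9 is the mismatched way round, and that this should add some cost. The exo approach and the s-cis form were expected to add a little more. Against that, the forecaster argued that the two substituents would still keep the barrier under that of an unsubstituted pair. For the reaction energy, the forecaster reasoned that trading two pi bonds for two sigma bonds should release much energy, and that lost conjugation would temper it.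

A number needs its convention: unless something else is named, an energy here is an electronic energy at ωB97M-V/def2-TZVP on geometries from B3LYP-D3(BJ)/def2-SVP in the gas phase, and a barrier is counted from the separated molecules. For the saddle point the calculation finds a barrier of 18.1 kcal/mol in electronic energy above the separated molecules at ωB97M-V/def2-TZVP//B3LYP-D3(BJ)/def2-SVP in the gas phase. On that height, the blind forecast of 19.0 kcal/mol for the barrier in electronic energy above the separated molecules at ωB97M-V/def2-TZVP//B3LYP-D3(BJ)/def2-SVP in the gas phase lies 0.9 kcal/mol over the calculated value and counts as a hit. The blind forecast of -39.0 kcal/mol for the reaction energy in electronic energy between the separate, relaxed molecules of the two sides at ωB97M-V/def2-TZVP//B3LYP-D3(BJ)/def2-SVP in the gas phase lies 7.2 kcal/mol over the calculated value.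

From where else can the count start? The two partners form a complex, and from there the same saddle point stands at a barrier of 17.3 kcal/mol in electronic energy above the complex of the two partners at ωB97M-V/def2-TZVP//B3LYP-D3(BJ)/def2-SVP in the gas phase. At the level of the geometries themselves, counted from the complex of the two partners the barrier in electronic energy at B3LYP-D3(BJ)/def2-SVP in the gas phase is 3.6 kcal/mol higher than counted from the separated molecules. One caution: in a basis of this size each partner borrows the other's basis functions once the two are close, which lowers the complex and the transition state by a few kcal/mol against the separated molecules (basis-set superposition).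

What do other levels make of the same geometries? Side by side, on the geometries optimised at B3LYP-D3(BJ)/def2-SVP, the saddle point's and those of the minima on both sides, the barrier in electronic energy above the separated molecules in the gas phase comes to 11.2 kcal/mol at B3LYP-D3(BJ)/def2-SVP, 9.4 kcal/mol at PBE0-D3(BJ)/def2-SVP, 12.6 kcal/mol at PBE0-D3(BJ)/def2-TZVP, 19.2 kcal/mol at ωB97X-D/def2-TZVP and 18.1 kcal/mol at ωB97M-V/def2-TZVP. Each shift can be stated against the geometry's own level: set against B3LYP-D3(BJ)/def2-SVP, PBE0-D3(BJ)/def2-SVP//B3LYP-D3(BJ)/def2-SVP lowers the barrier, counted from the separated molecules, by 1.8 kcal/mol, both in electronic energy in the gas phase. With the triple-zeta basis, set against B3LYP-D3(BJ)/def2-SVP, PBE0-D3(BJ)/def2-TZVP//B3LYP-D3(BJ)/def2-SVP raises the barrier, counted from the separated molecules, by 1.4 kcal/mol, both in electronic energy in the gas phase. Finally, set against B3LYP-D3(BJ)/def2-SVP, ωB97X-D/def2-TZVP//B3LYP-D3(BJ)/def2-SVP raises the barrier, counted from the separated molecules, by 7.9 kcal/mol, both in electronic energy in the gas phase.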